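Let me read the structures first. One partner is `[CH2:1]=[N+:7]=[N-:9]` in the hydrogen member and `C[CH:1]=[N+:7]=[N-:9]` in the methyl member. The other partner is `[CH:4]#[C:2]B(OC)OC` in both. The diazo carbon is C1. It carries two hydrogens in one member; in the other, it carries one hydrogen and a methyl group. The alkyne carbon C4 carries one hydrogen. C2 carries the boron with its two methoxy groups. Two bonds form: C1-C4 and N9-C2. A ring of five atoms closes, with C1, N7, N9, C2 and C4 in it. C1-N7 drops to a single bond. C4-C2 is drawn triple at the start and double in the ring. That settles the place of the change. The methyl group stands directly on C1, an atom that gains a bond.

What would that methyl group do? The forecaster pictured methyl as a donor toward C1. It reasoned that this would raise the occupied orbital of the diazo partner and narrow the gap to the alkyne. It expected a small penalty from the methyl group, since C4 would carry only hydrogen. The forecaster concluded that the electronic gain would outweigh that penalty, and it judged the size of the gap in one figure.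

Energies are given in electronic energy at ωB97M-V/def2-TZVP//B3LYP-D3(BJ)/def2-SVP in the gas phase, unless something else is named, and a barrier is counted from the complex of the two partners. The blind forecast that the methyl member would have the lower barrier holds: the barrier in electronic energy above the complex of the two partners at ωB97M-V/def2-TZVP//B3LYP-D3(BJ)/def2-SVP in the gas phase for the methyl member, 13.8 kcal/mol, is lower than that for the hydrogen member, 16.0 kcal/mol. On the size of the gap, the blind forecast of 1.5 kcal/mol for the gap by which the methyl member would lie below the other, both barriers taken in electronic energy above the complex of the two partners at ωB97M-V/def2-TZVP//B3LYP-D3(BJ)/def2-SVP in the gas phase, came out 0.7 kcal/mol too small, which counts as a hit. Put as one step from member to member, the barrier in electronic energy above the complex of the two partners at ωB97M-V/def2-TZVP//B3LYP-D3(BJ)/def2-SVP in the gas phase of the methyl member lies 2.2 kcal/mol below that of the hydrogen member.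

Now I go to the transition states, and by bond order is meant the Wiberg bond order in the IAO basis, by charge the IAO charge, at B3LYP-D3(BJ)/def2-SVP. The methyl group stands on C1. The bond to ask about now is C1-C4, with N9-C2 as its partner. C1-C4 is further along than N9-C2 at the transition state of the hydrogen member. I check the other member the same way. At the transition state of the methyl member, N9-C2 is less advanced than C1-C4. Next, the place of both saddle points on the path: the transition state is early in both members.

I stay on C1, the atom that carries the change. The charge on C1 at the transition state of the hydrogen member, -0.28 e, is more negative than that at the transition state of the methyl member, -0.11 e. Then I go through the remaining measures of the reacting atoms, and the two members are about the same in the mean share of their change in bond order that the two forming bonds have made, the charge on N9, the charge on C4, the charge on C2 and the synchronicity, all at the transition state.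

Where does each path end? The reaction energy in electronic energy between the minima at the two ends of the path at ωB97M-V/def2-TZVP//B3LYP-D3(BJ)/def2-SVP in the gas phase for the methyl member, -49.6 kcal/mol, is lower than that for the hydrogen member, -48.3 kcal/mol.

One last pair of values remains. The calculation also gives a barrier for the hydrogen member of 13.2 kcal/mol in electronic energy above the complex of the two partners at B3LYP-D3(BJ)/def2-SVP in the gas phase. Beside it stands a barrier for the methyl member of 11.5 kcal/mol in electronic energy above the complex of the two partners at B3LYP-D3(BJ)/def2-SVP in the gas phase.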